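Which way round does `[N-]=[N+]=O` add across the double bond of `C=CC(=O)Oc1ccccc1`: does its nitrogen end go to the carbon bearing the ester group, or does its oxygen end?

The answer starts from the atoms. In `[N-:1]=[N+:3]=[O:5]` the chain runs from the terminal nitrogen N1 through the central nitrogen N3 to the oxygen O5. In `O=C(Oc1ccccc1)[CH:8]=[CH2:9]` the double bond joins C8, which carries the ester group, to C9, the methylene end. The two ends of one partner can meet the two ends of the other in two ways, and each way closes a ring of five atoms.

The substituted carbon at nitrogen path, `[N-:1]=[N+:3]=[O:5].O=C(Oc1ccccc1)[CH:8]=[CH2:9]>>O=C(Oc1ccccc1)[C@H:8]1[N:1]=[N:3][O:5][CH2:9]1`, makes N1-C8 and O5-C9. The substituted carbon at oxygen path, `[N-:1]=[N+:3]=[O:5].O=C(Oc1ccccc1)[CH:8]=[CH2:9]>>O=C(Oc1ccccc1)[C@@H:8]1[O:5][N:3]=[N:1][CH2:9]1`, makes O5-C8 and N1-C9. Two bonds form on each path. On each, C8-C9 drops to a single bond and O5-N3 drops to a single bond. The rings differ in the neighbour of the carbon with the ester group: in `O=C(Oc1ccccc1)[C@@H]1CON=N1` that carbon is bonded to nitrogen, and in `O=C(Oc1ccccc1)[C@H]1CN=NO1` it is bonded to oxygen.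

Three things are open. What lengths do the new bonds have at each transition state? How high is each barrier? How far apart do the two barriers lie?

At each transition state the reacting atoms form a ring of five atoms, and in both structures the ester carbonyl group is s-cis to the reacting C8-C9 double bond. One optimised saddle point has 1.96 Å for O5-C9 and 2.06 Å for N1-C8 at the transition state of the substituted carbon at nitrogen path. The other has 2.11 Å for O5-C8 and 1.91 Å for N1-C9 at the transition state of the substituted carbon at oxygen path.

Now the heights of these two saddle points. Energies are given in electronic energy at ωB97M-V/def2-TZVP//B3LYP-D3(BJ)/def2-SVP in the gas phase, unless something else is named, and a barrier is counted from the separated molecules. In the calculation, the barrier in electronic energy above the separated molecules at ωB97M-V/def2-TZVP//B3LYP-D3(BJ)/def2-SVP in the gas phase on the substituted carbon at nitrogen path, 26.7 kcal/mol, and that on the substituted carbon at oxygen path, 27.6 kcal/mol, are about the same. Written as a gap, the barrier in electronic energy above the separated molecules at ωB97M-V/def2-TZVP//B3LYP-D3(BJ)/def2-SVP in the gas phase of the substituted carbon at oxygen path and that of the substituted carbon at nitrogen path lie 0.9 kcal/mol apart, which counts as about the same. On the fork itself, the substituted carbon at nitrogen path and the substituted carbon at oxygen path lie too close to name a winner.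

The products come next, two rings built from the same atoms in a different sequence. The reaction energy in electronic energy between the separate, relaxed molecules of the two sides at ωB97M-V/def2-TZVP//B3LYP-D3(BJ)/def2-SVP in the gas phase on the substituted carbon at nitrogen path, -8.4 kcal/mol, and that on the substituted carbon at oxygen path, -9.1 kcal/mol, are about the same.

What sets the two transition states apart? Start with the bonds. The bond orders are of Wiberg's kind, in the IAO basis and the charges are IAO charges, at B3LYP-D3(BJ)/def2-SVP. Which new bond has come further on the substituted carbon at oxygen path? N1-C9 is further along than O5-C8 at the transition state of the substituted carbon at oxygen path. And where do the saddle points stand between the two sides of the reaction? The transition state is central in both paths.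

Charges are the remaining question. At the two ends of the three-atom partner, the two paths are about the same in the charge on O5 and the charge on N1, all at the transition state. The alkene carbons are the atoms that exchange partners between the paths. C8 meets N1 on one path and O5 on the other, and C9 meets the remaining atom each time. What charges do they carry? One transition state carries C8 with a charge of -0.19 e at the transition state of the substituted carbon at nitrogen path beside C9 with a charge of -0.18 e. Its rival carries C8 with a charge of -0.13 e at the transition state of the substituted carbon at oxygen path beside C9 with a charge of -0.24 e.

For a second pair of barriers, the barrier in electronic energy above the separated molecules at B3LYP-D3(BJ)/def2-SVP in the gas phase on the substituted carbon at nitrogen path, 23.3 kcal/mol, and that on the substituted carbon at oxygen path, 23.3 kcal/mol, are about the same.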